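Look at the step as drawn, `F[B-:6](F)([CH2:8][CH:5]=[CH2:7])[N+:1](CC1OCCO1)=[CH2:2]>>F[B:6](F)[N:1](CC1OCCO1)[CH2:2][CH2:7][CH:5]=[CH2:8]`: C7-C2 has to form and C8-B6 has to break. As drawn, from left to right, this step is a transfer of the allyl group from boron to the imine carbon within the adduct of an allylborane with an imine, over a ring of six, giving an aminoborane. What do you see on the left? B6 carries two fluorines and a formal minus charge, and it holds the allyl group through C8. N1 carries the formal plus charge and is double-bonded to C2. Inside the allyl group, C5 is double-bonded to C7 and single-bonded to C8. Now walk round the atoms: B6, N1, C2, C7, C5, C8, and back to B6. That is a closed loop of six. On the right, C5-C8 rises to a double bond, C7-C5 drops to a single bond, and N1-C2 drops to a single bond. In the optimised saddle point, these six atoms form a chair.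

So what do you want to know about this saddle point? How high is it? Counted from where? And how much does the number depend on the level of theory?

Let us take the height. Energies are given in electronic energy at ωB97M-V/def2-TZVP//B3LYP-D3(BJ)/def2-SVP in the gas phase and a barrier is counted from the reactant at its lowest located minimum, unless something else is named. For this step, that means a barrier of 10.7 kcal/mol above the reactant at its lowest located minimum, in electronic energy at ωB97M-V/def2-TZVP//B3LYP-D3(BJ)/def2-SVP in the gas phase.

Where else can you start the count? The path has a minimum at its reactant end, and that is a starting point of its own. The same saddle point then has a barrier of 9.0 kcal/mol above the minimum at the reactant end of the path, in electronic energy at ωB97M-V/def2-TZVP//B3LYP-D3(BJ)/def2-SVP in the gas phase.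

Next, the level of theory. Hold the geometries still and recompute the energies: what becomes of the barrier? On the geometries optimised at B3LYP-D3(BJ)/def2-SVP, the saddle point's and those of the minima on both sides, the barrier in electronic energy above the reactant at its lowest located minimum in the gas phase comes to 5.5 kcal/mol at B3LYP-D3(BJ)/def2-SVP, 5.3 kcal/mol at B3LYP-D3(BJ)/6-31G(d), 7.6 kcal/mol at ωB97X-D/def2-SVP and 10.7 kcal/mol at ωB97M-V/def2-TZVP. How does each value stand against the level that supplied the geometries? Start with one pair. From B3LYP-D3(BJ)/def2-SVP to B3LYP-D3(BJ)/6-31G(d)//B3LYP-D3(BJ)/def2-SVP the barrier, counted from the reactant at its lowest located minimum, moves by 0.2 kcal/mol: the two values count as about the same; both barriers are in electronic energy in the gas phase. Now the next pair. From B3LYP-D3(BJ)/def2-SVP to ωB97X-D/def2-SVP//B3LYP-D3(BJ)/def2-SVP the barrier, counted from the reactant at its lowest located minimum, rises by 2.1 kcal/mol; both barriers are in electronic energy in the gas phase.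

Where does the step lead? The step has a -26.3 kcal/mol reaction energy between the minima at the two ends of the path, in electronic energy at ωB97M-V/def2-TZVP//B3LYP-D3(BJ)/def2-SVP in the gas phase. The step shows a -25.8 kcal/mol reaction energy between the minima at the two ends of the path, in electronic energy at B3LYP-D3(BJ)/def2-SVP in the gas phase.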